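Note to self on this one. The forecaster could see the structures, the bonds that change, the level, the medium and what was being asked, but the numbers of the calculation stayed out of its sight.

The step as drawn: `Cn1cc[n:9]c1.CCC[C@H:2](C)[Cl:7]>>CCC[C@@H:2](C)[n+:9]1ccn(C)c1.[Cl-:7]`. As drawn, from left to right, this step is a Menshutkin-type alkylation of an azine or azole at nitrogen by an alkyl halide. Partner A is `Cn1cc[n:9]c1`, which bears N9, and partner B is `CCC[C@H:2](C)[Cl:7]`, which bears C2 and Cl7.

Reading the drawing: partner A is a five-membered ring with two nitrogens, and the ring nitrogen that is not N9 carries a methyl group. In partner B, C2 carries a hydrogen, a methyl group, a propyl group and Cl7. N9-C2 forms and C2-Cl7 breaks. Two neutral molecules go in, and a ring cation and a chloride anion come out.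

Now the reasoning from the structures alone. The forecaster reasoned that N9 would be accessible but only moderately nucleophilic, and that the methyl group on the other nitrogen would help slightly. It expected the methyl and propyl groups on C2 to hinder the approach of N9 and to push the barrier up. The forecaster judged that chloride would be a reasonable leaving group but not an excellent one. The forecaster guessed a value for the barrier from these points. It reasoned that a charged pair formed from neutral partners would put the saddle point toward the middle of the path. It expected C2-Cl7 to be stretched and N9-C2 to be still long at that point, and it guessed a length for each. The forecaster judged both partial bonds to be extended to a similar degree, and it concluded that the transition state would be central.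

Now the calculation, geometry before energy. On the breaking side, the optimised structures run from C2-Cl7 at 1.87 Å at the reactant end of the path to C2-Cl7 at 2.48 Å at the transition state. The forecast of 2.45 Å for C2-Cl7 proved 0.03 Å too short, which counts as a hit. On the forming side, the product has N9-C2 at 1.48 Å at the product end of the path, set against N9-C2 at 2.37 Å at the transition state. The forecast of 2.10 Å for N9-C2 proved 0.27 Å too short.

The saddle point has a single imaginary frequency of 322i cm-1. Of the stretching of the two forming and breaking bonds in the imaginary mode, C2-Cl7 makes up 53%.

Charges are IAO charges and bond orders are Wiberg bond orders in the IAO basis, at B3LYP-D3(BJ)/ma-def2-SVP (with p functions on hydrogen). How far have the two bonds come by the saddle point? The optimised structure has a bond order of 0.21 for N9-C2 at the transition state and a bond order of 0.38 for C2-Cl7. N9-C2 has made 22% of its change in bond order, and C2-Cl7 has made 58% of its change in bond order. N9-C2 is thus further from a full bond than C2-Cl7 is, whereas the forecaster had expected the two to be extended to a similar degree. The two forming and breaking bonds have made 40% of their change in bond order on average, with a synchronicity of 0.54 at the transition state. The blind forecast that the transition state would be central holds: the saddle point is central. At the transition state, N9-C2 is less advanced than C2-Cl7, and the path runs in one stage.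

Next, where the electrons go. The leaving atom runs from Cl7 with a charge of -0.23 e at the reactant end of the path to Cl7 with a charge of -0.71 e at the transition state. Between the partners, partner A has given up 0.16 e of charge at the transition state, and partner B has taken up 0.16 e of charge at the transition state.

Energies come last. Unless something else is named, barriers are counted from the complex of the two partners and given in free energy (low modes after Grimme, 1 atm), in a conductor-like polarizable continuum model of acetonitrile, at ωB97M-V/def2-TZVP//B3LYP-D3(BJ)/ma-def2-SVP (with p functions on hydrogen); the geometries were optimised in that medium too. The step as a whole comes out at a reaction energy of -16.9 kcal/mol at ωB97M-V/def2-TZVP//B3LYP-D3(BJ)/ma-def2-SVP (with p functions on hydrogen) in a conductor-like polarizable continuum model of acetonitrile, in free energy (low modes after Grimme, 1 atm), between the minima at the two ends of the path. Splitting the climb by partner: the 0.1 kcal/mol of electronic energy to distort partner A, the 19.8 kcal/mol of electronic energy to distort partner B and the electronic interaction energy of -7.2 kcal/mol between them add up to the barrier of 12.7 kcal/mol in electronic energy above the separated molecules at B3LYP-D3(BJ)/ma-def2-SVP (with p functions on hydrogen) in a conductor-like polarizable continuum model of acetonitrile. The calculation then arrives at a barrier of 23.6 kcal/mol at ωB97M-V/def2-TZVP//B3LYP-D3(BJ)/ma-def2-SVP (with p functions on hydrogen) in a conductor-like polarizable continuum model of acetonitrile, in free energy (low modes after Grimme, 1 atm), above the complex of the two partners. The blind forecast of 26.0 kcal/mol for the barrier in free energy (low modes after Grimme, 1 atm) above the complex of the two partners at ωB97M-V/def2-TZVP//B3LYP-D3(BJ)/ma-def2-SVP (with p functions on hydrogen) in a conductor-like polarizable continuum model of acetonitrile proved 2.4 kcal/mol too high.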